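`Cc1ccc([C:8]2=[CH:9][CH:2]=[CH:1][C@@:5]2(C)[CH:6]=O)cc1`

The bonds to look at are C6-C8, which has to be made, and C6-C5, which has to be broken, in this reaction: `Cc1ccc([C:8]2=[CH:9][CH:2]=[CH:1][C@@:5]2(C)[CH:6]=O)cc1>>Cc1ccc([C@:8]2([CH:6]=O)[CH:9]=[CH:2][CH:1]=[C:5]2C)cc1`. The step drawn here, read from left to right, is a [1,5]-sigmatropic shift of an acyl group around a cyclopentadiene ring. The reactant has a five-membered carbon ring made up of C8, C9, C2, C1 and C5. As drawn, the ring holds two double bonds, C8-C9 and C2-C1, joined through the single bond C9-C2. C5 is the one ring carbon with no double bond. It carries four groups: its ring neighbours C1 and C8, a methyl group, and a formyl group, whose carbon is C6. C8 carries a para-methylphenyl group, and C9, C2 and C1 each carry one hydrogen. C5 and C8 are neighbours in the ring, and they are the two atoms that share the formyl group between them across the reaction. The formyl group stays whole, with its carbon keeping its hydrogen and its oxygen. The methyl group stays on C5, and the para-methylphenyl group stays on C8. In the ring, C5-C1 rises to a double bond, C2-C1 drops to a single bond, C9-C2 rises to a double bond and C8-C9 drops to a single bond. The product has its new ring double bonds at C5-C1 and C9-C2. C8 is now the ring carbon with no double bond, and it bears the formyl group and the para-methylphenyl group, while C5 bears the methyl group and no formyl group. Geometries from B3LYP-D3(BJ)/def2-SVP; on them electronic energies in the gas phase, barriers from the reactant at its lowest located minimum. This step's barrier reads 15.9 kcal/mol at M06-2X/def2-TZVP and 16.7 kcal/mol at ωB97M-V/def2-TZVP, a move by +0.8 kcal/mol. Over 60 steps of the class, computed alike, that change has a median of +1.5 kcal/mol; its middle eight tenths run from +1.1 kcal/mol to +1.9 kcal/mol: this step lies under the lower end of that span. What to allow for on a next step of this class computed alike: 0.4 kcal/mol around the barrier at M06-2X/def2-TZVP with the class's median added, as in eight of ten or more of these steps. Held against this step: the sum, 17.4 kcal/mol, lies 0.7 kcal/mol from the barrier at ωB97M-V/def2-TZVP, 16.7 kcal/mol: outside the allowance.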